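`CC(C)/[CH:1]=[S+:8]/[O-:9].FC(F)(F)C[C:5]#[CH:7]`

Two new bonds have to be made here, C1-C7 and O9-C5, and the labels on the board show where they go: `CC(C)/[CH:1]=[S+:8]/[O-:9].FC(F)(F)C[C:5]#[CH:7]>>CC(C)[C@H:1]1[S:8][O:9][C:5](CC(F)(F)F)=[CH:7]1`. As drawn, from left to right, this step is a 1,3-dipolar cycloaddition of a sulfine (a thiocarbonyl oxide) to an alkyne. This sulfine has two forms, and this step starts from the one with the larger group on carbon across from the oxygen; its barrier and reaction energy count from that form alone. Partner A is `CC(C)/[CH:1]=[S+:8]/[O-:9]`, which bears C1, S8 and O9, and partner B is `[CH:7]#[C:5]CC(F)(F)F`, which bears C5 and C7.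

Nothing is drawn as cut outright. C1-S8 drops to a single bond. C7-C5 is drawn triple on the left and double on the right. S8-O9 is drawn single on both sides, with the formal charges on sulfur and oxygen gone from the right-hand drawing.

Let us stay with the drawing a moment longer. C1 carries an isopropyl group and a hydrogen, C5 carries a trifluoroethyl group, and C7 carries a hydrogen. On the right, the sulfur is bonded to C1 and O9, and the oxygen to S8 and C5. Closing both new bonds gives a ring of five atoms: C1, S8, O9, C5 and C7.

What is open for us? We want to know what the saddle point looks like, which partner gives electrons, and how high the climb is.

We go to the saddle point, which has a single imaginary frequency of 413i cm-1. The optimised structure there has 2.15 Å for C1-C7 and 2.26 Å for O9-C5 at the transition state. Against those, we read C1-C7 measuring 1.51 Å at the product end of the path and O9-C5 measuring 1.36 Å.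

For the bonds we need a scale: the charges are IAO charges and the bond orders are of Wiberg's kind, in the IAO basis, at B3LYP-D3(BJ)/def2-SVP. On the old framework we read C1-S8 with a bond order of 1.33 at the transition state, C7-C5 with a bond order of 2.49 and S8-O9 with a bond order of 1.16. How far has each new bond come? C1-C7 has made 36% of its change in bond order, and O9-C5 has made 23% of its change in bond order. On average the two forming bonds stand at 30% of their change in bond order, and the transition state is early. The saddle point has a synchronicity of 0.78 at the transition state, and the path has a single stage.

Which partner gives electrons? Partner B has given up 0.03 e of charge at the transition state, and partner A has taken up 0.03 e of charge at the transition state.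

Now we turn to energies: unless the sentence names something else, read every energy as free energy (low modes after Grimme, 1 atm) at B3LYP-D3(BJ)/def2-TZVP on geometries from B3LYP-D3(BJ)/def2-SVP in the gas phase and every barrier as measured from the complex of the two partners. Which orbital pair stands closer? The gap from the HOMO of partner B to the LUMO of partner A at B3LYP-D3(BJ)/def2-SVP, 6.0 eV, is smaller than the gap from the HOMO of partner A to the LUMO of partner B at B3LYP-D3(BJ)/def2-SVP, 7.1 eV.

What does it cost to bend each partner into shape? The electronic distortion energy of partner B at B3LYP-D3(BJ)/def2-SVP in the gas phase, 8.9 kcal/mol, is smaller than that of partner A, 12.9 kcal/mol. Against that cost stands an electronic interaction energy of -12.8 kcal/mol between the two distorted partners at the transition state at B3LYP-D3(BJ)/def2-SVP in the gas phase.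

How high is the barrier? The calculation gives a barrier of 24.2 kcal/mol at B3LYP-D3(BJ)/def2-TZVP//B3LYP-D3(BJ)/def2-SVP in the gas phase, in free energy (low modes after Grimme, 1 atm), above the complex of the two partners. Where does the step end? The step closes with a -36.0 kcal/mol reaction energy at B3LYP-D3(BJ)/def2-TZVP//B3LYP-D3(BJ)/def2-SVP in the gas phase, in free energy (low modes after Grimme, 1 atm), between the minima at the two ends of the path.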